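The step is drawn as `[Pd:3](<-[C:4]1N(CCN1c1c(cc(C)cc1C)C)c1c(cc(cc1C)C)C)([C@H:5]([CH2:6]c1ccc(C2OC[C@@H](C(OCc3ccccc3)=O)N=2)cc1F)C(=O)OC)[Cl:2]>>[PdH:3]<-1(<-[CH:6](=[CH:5]1C(=O)OC)c1c(cc(cc1)C1OC[C@@H](C(=O)OCc2ccccc2)N=1)F)(<-[C:4]1N(c2c(cc(C)cc2C)C)CCN1c1c(C)cc(cc1C)C)[Cl:2]`. Read from the benzyl ester at the far end, the chain enters an oxazoline ring at its stereocentre, the ring carbon next to nitrogen. The ring carbon between oxygen and nitrogen carries a benzene ring, and the oxazoline stands para to the benzene carbon bonded to C6. A fluorine sits on the benzene ring, ortho to that carbon. C6 bears H6 and is bonded to C5, which carries a methyl ester and a stereo mark of its own, and C5 is bonded to Pd3. The step is the loss of a beta hydrogen from a palladium alkyl to the metal. In the starting complex Pd3 holds a dimesityl imidazolidinylidene carbene and chloride. The source of both energies and geometries is a neural network potential named OrbMol v2. By the drawing, Pd3-H6 forms, and C6-H6 breaks; C6 joins Pd3 as part of the bound alkene. In the end form of the drawing, C5 and C6 share a double bond and hold Pd3 side-on, the methyl ester stays on C5, the fluorinated ring stays on C6, and the stereo mark on C5 is gone.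

The drawing leaves several matters open. Does anything besides C5 already touch the metal at the start? At the start H6 and C6 are held by Pd3 in an agostic contact that is not drawn. Which atoms stand across the metal from each other? At the start C5 stands across Pd3 from C4, at the end the former H6 from Cl2; forms with the ligands rearranged were not examined. How do the ester and the aryl ring lie on the new alkene? At the end the two groups on the bound alkene stand on opposite sides of the double bond.

How far has H6 travelled at the top? At the outset C6-H6 is 1.25 Å, at the top 1.63 Å, and Pd3-C6 runs from 2.25 Å at the outset to 2.21 Å at the top. Pd3-H6 is 1.56 Å at the top and 1.53 Å at the finish. What happens to the carbon chain that holds the metal? At the outset C5-C6 is 1.47 Å, at the top 1.41 Å, at the finish 1.37 Å, while Pd3-C5 is 2.06 Å at the outset, 2.13 Å at the top and 2.25 Å at the finish. Do the carbene and the chloride take part in the motion? Pd3-C4 is 2.04 Å at the outset, 2.01 Å at the top and 1.98 Å at the finish, and Pd3-Cl2 is 2.32 Å at the outset, 2.36 Å at the top and 2.41 Å at the finish.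

What does the passage cost in energy, and where does it end? OrbMol v2 approximates ωB97M-V/def2-TZVPD, and a small network trained at that level on like steps corrected the electronic energies. Electronic energies hold no zero-point energy, and a hydrogen moves in this step. The measure is gas-phase electronic energy, from the first minimum. The passage takes a climb of 1.6 kcal/mol to the saddle point. The path started from a single starting conformer. The second minimum sits 2.5 kcal/mol below the first. One barrier of the step, forward or back, lies near the method's error. Only this one step of the cycle was computed.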